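The bonds to settle in `Fc1c(F)c(F)c([S@:5](=[O:3])[S:7][CH2:2]c2ccccc2)c(F)c1F>>Fc1c(F)c(F)c([S:5][OH:3])c(F)c1F.c1ccc([CH:2]=[S:7])cc1`: H2-O3 forms, H2-C2 breaks and S7-S5 breaks. The step drawn here, read from left to right, is a syn elimination of a thiosulfinate over five centres, giving a thiocarbonyl compound and a sulfenic acid.

The one reactant, `[O:3]=[S@:5]([S:7][CH2:2]c1ccccc1)c1c(F)c(F)c(F)c(F)c1F`, has S5 at its centre. As drawn, S5 carries O3 on a double bond, S7 on a single bond, and a pentafluorophenyl ring, in which every ring carbon apart from the one joined to S5 bears a fluorine. The configuration at S5 is drawn as a defined one, which makes S5 a stereocentre. S7 has two neighbours, S5 and C2. C2 is a methylene carbon that bears S7, an unsubstituted phenyl ring and two hydrogens, of which H2 is the one that moves. Read along the chain, the reacting atoms run H2, C2, S7, S5, O3, with H2 at one end and O3 at the other. H2 has to pass from C2 to O3. At the saddle point these reacting atoms form a ring of five atoms. S7-S5 is the link between the two halves of the reactant, and its loss gives two molecules. One is the sulfenic acid `[OH:3][S:5]c1c(F)c(F)c(F)c(F)c1F`: the former H2 is now on O3, S5-O3 drops to a single bond, and S5 bears O3 and the fluorinated ring. The other is the thiocarbonyl compound `[S:7]=[CH:2]c1ccccc1`: C2-S7 rises to a double bond, and C2 now bears the phenyl ring and one hydrogen.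

On geometries from B3LYP-D3(BJ)/def2-SVP throughout: electronic energies in the gas phase, with barriers from the reactant at its lowest located minimum. This step's barrier is 25.6 kcal/mol at M06-2X/def2-TZVP and 28.3 kcal/mol at ωB97M-V/def2-TZVP: it moves by +2.7 kcal/mol. That move has a median of +2.1 kcal/mol in its class (96 steps computed alike) and runs from +1.8 kcal/mol to +2.2 kcal/mol in eight of ten: this step lies over the upper end of that span. For a next step of this class computed alike, add the class's median to its barrier at M06-2X/def2-TZVP and allow 0.3 kcal/mol either way for the barrier at ωB97M-V/def2-TZVP: among the steps counted the allowance covered eight of ten or more. This step's own barriers, 25.6 kcal/mol at M06-2X/def2-TZVP and 28.3 kcal/mol at ωB97M-V/def2-TZVP, differ by 2.7 kcal/mol; the median puts the sum at 27.7 kcal/mol, a distance of 0.6 kcal/mol: outside the allowance. This step does not belong to the 96 steps counted.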